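The ring in which the bonds change has five atoms, three nitrogens from the azide and two carbons from the alkene: `CS(=O)(=O)[N:9]=[N+:8]=[N-:1].CCC[CH:7]=[CH2:6]>>CCC[C@H:7]1[N:9](S(C)(=O)=O)[N:8]=[N:1][CH2:6]1`. As drawn, from left to right, this step is a 1,3-dipolar cycloaddition of an azide to an alkene. N9 carries the methylsulfonyl group, and N1 is the open end of the azide. C7 carries the propyl chain, and C6 is the methylene end of the alkene. Two bonds form, N9-C7 and N1-C6. C7-C6 drops to a single bond, and so does N9-N8. The product is a five-membered ring with three nitrogens in a row.

How high is the saddle point on the way there? And which of the numbers one can quote for that one saddle point deserves the name barrier: which kind of energy, and counted from where? Unless the sentence names something else, read every energy as electronic energy at ωB97M-V/def2-TZVP on geometries from B3LYP-D3(BJ)/def2-SVP in the gas phase and every barrier as measured from the separated molecules. On that footing the step shows a barrier that comes to 17.8 kcal/mol in electronic energy above the separated molecules at ωB97M-V/def2-TZVP//B3LYP-D3(BJ)/def2-SVP in the gas phase.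

That bare electronic figure is only the starting rung. Zero-point energy comes next, and the step then carries a barrier that comes to 19.1 kcal/mol in electronic energy with zero-point energy above the separated molecules at ωB97M-V/def2-TZVP//B3LYP-D3(BJ)/def2-SVP in the gas phase. Enthalpy is the next kind along, with a barrier that comes to 18.5 kcal/mol in enthalpy above the separated molecules at ωB97M-V/def2-TZVP//B3LYP-D3(BJ)/def2-SVP in the gas phase. Free energy is what I reach for when I plan a reaction, and the harmonic treatment brings a barrier that comes to 32.0 kcal/mol in free energy (harmonic, 1 atm) above the separated molecules at ωB97M-V/def2-TZVP//B3LYP-D3(BJ)/def2-SVP in the gas phase.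

Soft vibrations get a separate treatment. The treatment of low modes after Grimme gives each vibration an entropy between that of a harmonic oscillator and that of a free rotor, the softer the vibration the closer to the rotor, while zero-point energy and enthalpy stay harmonic. With that treatment the step has a barrier that comes to 32.7 kcal/mol in free energy (low modes after Grimme, 1 atm) above the separated molecules at ωB97M-V/def2-TZVP//B3LYP-D3(BJ)/def2-SVP in the gas phase.

The standard state is the remaining choice on this line. The harmonic route there shows a barrier that comes to 30.2 kcal/mol in free energy (harmonic, 1 M) above the separated molecules at ωB97M-V/def2-TZVP//B3LYP-D3(BJ)/def2-SVP in the gas phase. The low-mode route shows a barrier that comes to 30.8 kcal/mol in free energy (low modes after Grimme, 1 M) above the separated molecules at ωB97M-V/def2-TZVP//B3LYP-D3(BJ)/def2-SVP in the gas phase.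

Now the starting point of the count. A second zero gives the step a barrier that comes to 22.5 kcal/mol in electronic energy above the complex of the two partners at ωB97M-V/def2-TZVP//B3LYP-D3(BJ)/def2-SVP in the gas phase. The same zero carries a barrier that comes to 24.5 kcal/mol in free energy (low modes after Grimme, 1 atm) above the complex of the two partners at ωB97M-V/def2-TZVP//B3LYP-D3(BJ)/def2-SVP in the gas phase.

How far apart do the two zeros lie? Counted from the complex of the two partners the barrier in electronic energy at B3LYP-D3(BJ)/def2-SVP in the gas phase is 8.3 kcal/mol higher than counted from the separated molecules. The depth of the complex is no sharp number here: in a double-zeta basis close partners borrow each other's basis functions, and that lowers both the complex and the transition state by a few kcal/mol against the separated molecules.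

Where does the step lead? It ends at the closed ring `CCC[C@@H]1CN=NN1S(C)(=O)=O`. The path has a -26.8 kcal/mol reaction energy in electronic energy between the minima at the two ends of the path at ωB97M-V/def2-TZVP//B3LYP-D3(BJ)/def2-SVP in the gas phase. The step shows a -21.9 kcal/mol reaction energy in electronic energy between the minima at the two ends of the path at B3LYP-D3(BJ)/def2-SVP in the gas phase.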